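The forecaster in this case had the structures, the bonds that change, the level, the medium and the question. It had no number from the calculation: no energy, no length at any point of the path, no bond order and no charge. The reaction as drawn is `CNC(N)[CH:1]=[O:4].[H][H]>>CNC(N)[CH2:1][OH:4]`. Partner A is `[H][H]`, which bears Ha and Hb, and partner B is `CNC(N)[CH:1]=[O:4]`, which bears C1 and O4. The structures can be read directly. C1 carries one hydrogen of its own and is joined to O4 by a double bond. The carbon next to C1 bears a methylamino group and an amino group, and these two groups take no part in the bond changes. Two bonds form, C1-Hb and O4-Ha. Ha-Hb breaks, and C1-O4 drops to a single bond. The reacting atoms C1, O4, Ha and Hb form a ring of four atoms at the transition state.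

The forecaster judged four-centre transfers of this kind intrinsically difficult. The forecaster reasoned that the hydrogen molecule had no low-lying empty orbital to accept electrons and that its strong bond was poorly polarisable. It argued that the orbital topology would force a large distortion before any new bonding was gained. The forecaster thought the nitrogen lone pairs could not conjugate with the carbonyl group and should act mainly by induction. It expected a slightly less electrophilic C1 and so a barrier nudged upward from that of a plain aliphatic aldehyde, but the premise about C1 was mistaken: by induction the nitrogens withdraw electrons and make C1 more electrophilic. From this family of reactions the forecaster guessed a single figure for the barrier. The forecaster reasoned that the more electronegative O4 should accept Ha readily. It guessed one distance for the forming C1-Hb and one for the forming O4-Ha. The forecaster concluded that a strongly distorted and symmetric-looking cyclic saddle point in an exothermic reaction should be central.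

Geometry comes first in the calculation. The path has a single stage. The path opens with Ha-Hb measuring 0.76 Å at the reactant end of the path and reaches Ha-Hb measuring 1.03 Å at the transition state. On the carbon side, the optimised saddle point has C1-Hb measuring 1.53 Å. The forecast of 1.48 Å for C1-Hb came out 0.05 Å too short, which counts as a hit. The path ends with C1-Hb measuring 1.11 Å at the product end of the path. On the oxygen side stands O4-Ha measuring 1.35 Å at the transition state. The forecast of 1.28 Å for O4-Ha came out 0.07 Å too short, which counts as a hit. The close of the path brings O4-Ha measuring 0.97 Å at the product end of the path.

The next question is how high the climb is. For the energies that now enter, energies are given in electronic energy at ωB97M-V/def2-TZVP//B3LYP-D3(BJ)/def2-SVP in the gas phase, unless something else is named, and a barrier is counted from the separated molecules. A first estimate is a barrier of 68.2 kcal/mol in electronic energy above the separated molecules at B3LYP-D3(BJ)/def2-SVP in the gas phase. The final estimate is a barrier of 70.0 kcal/mol in electronic energy above the separated molecules at ωB97M-V/def2-TZVP//B3LYP-D3(BJ)/def2-SVP in the gas phase. The blind forecast of 70.0 kcal/mol for the barrier in electronic energy above the separated molecules at ωB97M-V/def2-TZVP//B3LYP-D3(BJ)/def2-SVP in the gas phase came out exactly right, which counts as a hit.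

Part of that climb can be traced to the shapes of the two molecules. The hydrogen molecule has to stretch, and the calculation puts that cost at 18.0 kcal/mol of electronic energy to distort partner A into its transition-state shape at B3LYP-D3(BJ)/def2-SVP in the gas phase. The carbonyl partner requires 20.3 kcal/mol of electronic energy to distort partner B into its transition-state shape at B3LYP-D3(BJ)/def2-SVP in the gas phase.

The frontier orbitals of the two molecules come next. The gap from the HOMO of partner B to the LUMO of partner A at B3LYP-D3(BJ)/def2-SVP, 8.3 eV, is smaller than the gap from the HOMO of partner A to the LUMO of partner B at B3LYP-D3(BJ)/def2-SVP, 10.6 eV. For the electrons and the bonds at the saddle point, bond orders are Wiberg bond orders in the IAO basis and charges are IAO charges, at B3LYP-D3(BJ)/def2-SVP. Partner A has given up 0.23 e of charge at the transition state, and partner B has taken up 0.23 e of charge at the transition state. The three bonds that form or break appear as C1-Hb with a bond order of 0.35 at the transition state, O4-Ha with a bond order of 0.21 and Ha-Hb with a bond order of 0.28. The carbon-oxygen link stands as C1-O4 with a bond order of 1.17.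

How far has each bond come? C1-Hb has made 37% of its change in bond order, and O4-Ha has made 24% of its change in bond order. For the old bond, Ha-Hb has made 72% of its change in bond order. The three forming and breaking bonds have made 44% of their change in bond order on average. The blind forecast that the transition state would be central holds: the transition state is central.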